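The step as drawn is `F[C@@H:6]1[CH:1]=[CH:9][S:5]1>>F/[CH:6]=[CH:1]/[CH:9]=[S:5]`. As drawn, from left to right, this step is a four-electron ring opening of a 2H-thiete. The bond that has to break is S5-C6, and the step makes a new connection between no pair of atoms that stand apart in the reactant. Among the bonds present on both sides, C1-C6 rises to a double bond, S5-C9 rises to a double bond, and C9-C1 drops to a single bond. The reactant is a four-membered ring built from S5, C6, C1 and C9, a sulfur heterocycle with a fluorine atom on C6, its one saturated ring carbon. C6 also bears a hydrogen atom and is a stereocentre, drawn as a single enantiomer. The product is an open chain with S5 at one end and C6 at the other: a thioaldehyde with C9 as its thiocarbonyl carbon and a vinyl fluoride at C6. On the product side S5 is bonded to one carbon, where the reactant has two. The stereocentre at C6 is gone, and the new double bond C1-C6 is drawn with the fluorine atom and C9 on opposite sides. Energies, geometries and harmonic frequencies alike come from B3LYP-D3(BJ)/def2-SVP, gas phase; throughout this class one molecule becomes another; for both reaction energies the reactant side's energy is taken off the product side's: a difference between the reactant and the product, each at its lowest located minimum; 298.15 K, every species an ideal gas at 1 atm. The correction of this step is -0.7 kcal/mol: its reaction energy is -13.1 kcal/mol in electronic energy and -13.8 kcal/mol in free energy. The number of molecules stays the same, so translation and nearly all rotation carry over: the entropy term alone comes to -1.0 kcal/mol; the rest of the correction, +0.3 kcal/mol, is zero-point energy and thermal enthalpy. For the 14,077 computed steps of whatever class in which one molecule becomes another, the largest with 26 non-hydrogen atoms, the corrections have their median at 0.0 kcal/mol; -1.7 kcal/mol to +2.8 kcal/mol holds four in five; for a step whose class is not counted, that gives: the electronic reaction energy as it stands, margin 2.8 kcal/mol. In this one class 52 steps are counted: median correction -0.9 kcal/mol, four fifths of them between -1.5 kcal/mol and -0.2 kcal/mol; the step told here stands inside that range. For a further step of the class: take 0.9 kcal/mol off its electronic reaction energy to obtain the one in free energy; margin 0.7 kcal/mol, as far as that range reaches from the median; neither margin says how accurate a reaction energy is at this level: each measures the spread of the correction. On this step the coarser rule adds nothing: -13.1 kcal/mol against -13.8 kcal/mol computed, 0.7 kcal/mol apart, inside the coarser rule's margin of 2.8 kcal/mol. By the class's median, -13.1 kcal/mol less 0.9 kcal/mol, the estimate for this step is -14.0 kcal/mol: a gap of 0.2 kcal/mol to the computed -13.8 kcal/mol, inside the class's margin of 0.7 kcal/mol; the nearer estimate is the class's. B3LYP-D3(BJ)/def2-SVP puts this step's electronic reaction energy too low: on the same geometries ωB97M-V/def2-TZVP gives -6.1 kcal/mol.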